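The reaction as drawn is `CC(C)(C)[C:4](=[O:7])[N-:8][N+:6]#[C:9]c1ccccc1>>CC(C)(C)[c:4]1[o:7][c:9](-c2ccccc2)[n:6][n:8]1`. On the left, a tert-butyl group sits on the carbonyl carbon C4: three methyl groups on one quaternary carbon, right next to the reacting centre. C4 has the oxygen O7 as its double-bonded partner and the nitrogen N8 as its third neighbour. N8 bears a formal negative charge and is joined to N6, which bears a formal positive charge. N6 is triple-bonded to C9, and C9 carries a phenyl group as its only other neighbour. Neither C4 nor C9 has a hydrogen on it. The reactant is a single open chain running from O7 through C4, N8 and N6 to C9, with its two formal charges on neighbouring nitrogens and no net charge overall.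

The step is a ring closure inside this one molecule. O7 bonds to C9, so the new bond C9-O7 forms, and no bond breaks. In the same step, C4-O7 drops to a single bond, N8-C4 rises to a double bond, and C9-N6 goes from triple to double. The product is a five-membered ring of one oxygen, two neighbouring nitrogens and two carbons, and it has no formal charges. O7 now stands between C4 and C9.

As drawn, this reaction is a ring closure of an N-acyl nitrile imine to a 1,3,4-oxadiazole; a card (the numbers of one class's reactions, counted together) of that class is counted over 36 such reactions that we have computed ourselves; they all start from a nitrile imine with a carbon-bound group on the nitrile carbon and an acyl, methoxycarbonyl, dimethylcarbamoyl or (methylthio)carbonyl group on the end nitrogen. A barrier counts from the minimum at the reactant end of the path; all energies are electronic, at ωB97M-V/def2-TZVP//B3LYP-D3(BJ)/def2-SVP in the gas phase. The card's barriers: median 5.1 kcal/mol; eight in ten from 4.8 kcal/mol to 5.7 kcal/mol. The card's test on itself: each member is left out in turn and given the median of the others; the mean absolute error is 0.4 kcal/mol, and 100% of the estimates lie within two kcal/mol. The estimate for this reaction is 5.1 kcal/mol: the median of the members beside it. This reaction's own calculation finds a barrier of 5.0 kcal/mol. Of the card's barriers eight in ten fill a range, and this one lies inside it. At 0.1 kcal/mol too high, the estimate's miss is smaller than the card's mean error of 0.4 kcal/mol. At the saddle point, the card has C9-O7 between 2.28 Å and 2.31 Å in eight of ten reactions and estimates 2.30 Å; calculated: 2.31 Å.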